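Let us put the step on the board and stay with it for a while: `CS[c:5]1o[cH:1][cH:4][cH:6]1.c1coc(C[CH:3]=[O:7])c1>>CS[C@@:5]12O[C@@H:1]([CH:4]=[CH:6]1)[C@H:3](Cc1ccco1)[O:7]2`. The forecaster thought at once of the ring as the diene and of the carbonyl group as the two-atom dienophile. The step drawn here, read from left to right, is a hetero-Diels-Alder reaction of a diene with a heterodienophile. Partner A is `CS[c:5]1[cH:6][cH:4][cH:1]o1`, which bears C1, C4, C5 and C6, and partner B is `[O:7]=[CH:3]Cc1ccco1`, which bears C3 and O7.

We read the drawing slowly. C1 and C5 are the two ring carbons bonded to the ring oxygen, and C5 carries the methylthio group. C3 is the aldehyde carbon and O7 is its oxygen, and a methylene group joins C3 to a second five-membered ring. Two bonds form, C1-C3 and C5-O7. C4-C6 rises to a double bond, while C1-C4, C6-C5 and C3-O7 each drop to a single bond. In the product, C5 bears the sulfur, the ring oxygen and O7. The path we follow is the exo one, and its reacting atoms form a ring of six atoms.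

The forecaster reasoned that the methylthio group would push electron density from C5 toward the remote C1. It argued that C1 should then be the most nucleophilic carbon of the diene, and that C3 would be the electrophilic end of the carbonyl. The forecaster expected C1-C3 to run ahead, while C5-O7 should trail. The forecaster guessed a length for each of the two, with C5-O7 the longer. The forecaster thought partner A would be reluctant to give up the stabilisation of its ring, and it judged the aldehyde of partner B a weak dienophile. The methylthio donor was thought to help only in part. The forecaster inferred a figure for the barrier from these thoughts. The forecaster pictured a transition state that would be central overall.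

Let us turn to the calculation and begin with the geometry of the saddle point, which has a single imaginary frequency of 354i cm-1. The optimised structure has C1-C3 measuring 1.77 Å at the transition state. The forecast of 2.05 Å for C1-C3 proved 0.28 Å too long. On the oxygen side of the ring we find C5-O7 measuring 2.11 Å. The forecast of 2.45 Å for C5-O7 proved 0.34 Å too long. For comparison, the other end of the path gives C1-C3 measuring 1.57 Å at the product end of the path and C5-O7 measuring 1.46 Å.

Next comes the bonding. Bond orders are Wiberg bond orders in the IAO basis and charges are IAO charges, at B3LYP-D3(BJ)/def2-SVP. With that settled, how far have the new bonds come? The bond order of C1-C3 at the transition state, 0.67, is larger than that of C5-O7, 0.30. C1-C3 has made 71% of its change in bond order at the transition state, and C5-O7 has made 34% of its change in bond order. The two forming bonds have made 52% of their change in bond order on average, and the computed structure has a synchronicity of 0.64 at the transition state. The blind forecast that the transition state would be central holds: this is a central transition state. The path has a single stage.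

What happens inside the old bonds at that point? Within the ring of partner A we see a bond order of 1.66 for C4-C6 at the transition state, a bond order of 1.15 for C1-C4 and a bond order of 1.20 for C6-C5. The carbonyl of partner B has a bond order of 1.30 for C3-O7.

Now we follow the charge between the two molecules. Partner A has given up 0.35 e of charge at the transition state, and partner B has taken up 0.35 e of charge at the transition state. On O7 we start from -0.38 e on O7 at the reactant end of the path and arrive at -0.55 e on O7 at the transition state.

That leaves the energies. The level is ωB97X-D/def2-SVP//B3LYP-D3(BJ)/def2-SVP in the gas phase, the energies are given in electronic energy with zero-point energy and a barrier is counted from the separated molecules, unless something else is named. We take the two ends of the step to begin with, and here the calculation has a 2.3 kcal/mol reaction energy between the separate, relaxed molecules of the two sides, in electronic energy with zero-point energy at ωB97X-D/def2-SVP//B3LYP-D3(BJ)/def2-SVP in the gas phase. What does the saddle point cost, and where does the cost sit? The 29.8 kcal/mol of electronic energy to distort partner A, the 24.9 kcal/mol of electronic energy to distort partner B and the electronic interaction energy of -38.3 kcal/mol between them add up to the barrier of 16.4 kcal/mol in electronic energy above the separated molecules at B3LYP-D3(BJ)/def2-SVP in the gas phase. The electronic distortion energy of partner B at B3LYP-D3(BJ)/def2-SVP in the gas phase, 24.9 kcal/mol, is smaller than that of partner A, 29.8 kcal/mol. The climb we carry to the board comes out as a barrier of 20.4 kcal/mol above the separated molecules, in electronic energy with zero-point energy at ωB97X-D/def2-SVP//B3LYP-D3(BJ)/def2-SVP in the gas phase. The blind forecast of 28.0 kcal/mol for the barrier in electronic energy with zero-point energy above the separated molecules at ωB97X-D/def2-SVP//B3LYP-D3(BJ)/def2-SVP in the gas phase proved 7.6 kcal/mol too high.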